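`CC/[CH:5]=[CH:7]/[CH:2]=[CH2:1].CO/[CH:3]=[CH:9]/C#N`

Both reactions start from the same dienophile, `CO/[CH:3]=[CH:9]/C#N`, which has a methoxy group on C3 and a cyano group on C9, and both build a six-membered carbon ring from the same chain of diene atoms, C1, C2, C7 and C5. With the ethyl diene `CC/[CH:5]=[CH:7]/[CH:2]=[CH2:1]` the reaction as drawn is `CC/[CH:5]=[CH:7]/[CH:2]=[CH2:1].CO/[CH:3]=[CH:9]/C#N>>CC[C@H:5]1[CH:7]=[CH:2][CH2:1][C@@H:3](OC)[C@@H:9]1C#N`. C1-C3 forms and C5-C9 forms. C2-C7 rises to a double bond, while C1-C2, C7-C5 and C3-C9 each drop to a single bond. C1 is a methylene end and carries no substituent in either diene.

The one change sits at the opposite terminus of the diene. In the second reaction the diene is `c1csc(/[CH:5]=[CH:7]/[CH:2]=[CH2:1])c1`, where the two-carbon ethyl chain on C5 gives way to a 2-thienyl group, a five-membered ring of four carbons and a sulfur, bonded to C5 through the ring carbon next to the sulfur. C5 gains a bond in the reaction, so the group stands directly on a reacting atom, and C9 is its partner in that new bond.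

What does this exchange do to the barrier? Does it touch the two new bonds alike, and what charge does C5 carry on the way? Unless something else is named, an energy here is an electronic energy at ωB97M-V/def2-TZVP on geometries from B3LYP-D3(BJ)/def2-SVP in the gas phase and a barrier is counted from the separated molecules. For the barrier itself, going from the ethyl member to the 2-thienyl member lowers the barrier in electronic energy above the separated molecules at ωB97M-V/def2-TZVP//B3LYP-D3(BJ)/def2-SVP in the gas phase by 1.1 kcal/mol, from 24.8 kcal/mol to 23.7 kcal/mol.

Each transition state can now be examined bond by bond. The bond orders are of Wiberg's kind, in the IAO basis and the charges are IAO charges, at B3LYP-D3(BJ)/def2-SVP. The bond to ask about is C5-C9, on the carbon that was changed, set beside its partner C1-C3 at the methylene end. Which of the two has come further? C1-C3 is further along than C5-C9 at the transition state of the ethyl member, and C1-C3 is further along than C5-C9 at the transition state of the 2-thienyl member. How evenly do the bonds change? The synchronicity at the transition state of the ethyl member, 0.81, is larger than that at the transition state of the 2-thienyl member, 0.61. And the carbon that carries the group? The charge on C5 at the transition state of the ethyl member, -0.07 e, is more positive than that at the transition state of the 2-thienyl member, -0.10 e. Elsewhere, the two members are about the same in the mean share of their change in bond order that the two forming bonds have made, the charge on C1, the charge on C3 and the charge on C9, all at the transition state.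

The step ends at the ring products, `CC[C@H:5]1[CH:7]=[CH:2][CH2:1][C@@H:3](OC)[C@@H:9]1C#N` and `CO[C@H:3]1[CH2:1][CH:2]=[CH:7][C@@H:5](c2cccs2)[C@@H:9]1C#N`, each with its one ring double bond between C2 and C7 and the varied group on C5, next to the cyano-bearing C9. Between these products and their starting molecules, the reaction energy in electronic energy between the separate, relaxed molecules of the two sides at ωB97M-V/def2-TZVP//B3LYP-D3(BJ)/def2-SVP in the gas phase for the ethyl member, -40.0 kcal/mol, is lower than that for the 2-thienyl member, -36.6 kcal/mol. One further comparison of the barriers remains: the barrier in electronic energy above the separated molecules at B3LYP-D3(BJ)/def2-SVP in the gas phase for the 2-thienyl member, 16.8 kcal/mol, is lower than that for the ethyl member, 19.1 kcal/mol.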